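`[H]/N=[C:7](/C)[N:2](N)[CH2:6][OH:9]`

The ring of four atoms in which the bonds change at the saddle point runs through N2, C7, O9 and C6 of the step `[H]/N=[C:7](/C)[N:2](N)[CH2:6][OH:9]>>N[N:2]=[CH2:6].[H]/N=[C:7](/C)[OH:9]`. The steps of one class all share one pattern of changing bonds between the same elements; in this step a carbon-oxygen bond forms, a carbon-nitrogen bond breaks, a carbon-oxygen bond breaks and a carbon-nitrogen single bond becomes a double bond; the members are steps that start from one molecule, taken from two public data sets and computed anew. The sorting looks at the changing bonds and at which of them share an atom, at nothing beyond in the molecule; the members hold up to 10 non-hydrogen atoms.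

The reactant is one open-chain molecule, and no atom in its drawing carries a formal charge. Its centre is N2, a nitrogen with three neighbours: C7, C6 and an amino group. C7 is the carbon of an amidine unit. Besides N2 it bears a methyl group and a doubly bonded imine nitrogen with one hydrogen. C6 is a methylene carbon with two hydrogens, and it bears the hydroxyl group whose oxygen is O9. The four reacting atoms therefore make up the chain O9, C6, N2, C7 in the reactant, with O9 and C7 at its two ends. C7-O9 forms between those ends, N2-C7 and C6-O9 break, and C6-N2 rises to a double bond. Two molecules leave the step. In one, the new feature is the double bond C6-N2: C6 is now a terminal methylene group, and N2 has two neighbours. In the other, the new bond is C7-O9: C7 now bears the hydroxyl group in place of N2.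

B3LYP-D3(BJ)/def2-SVP, gas phase, for energies, geometries and harmonic frequencies alike; in this class one molecule passes through the saddle point, and both barriers count from the minimum at the reactant end of the path. The energy that vibrations keep at absolute zero, the zero-point energy, differs between starting point and saddle point: that difference is added to the electronic barrier. This step's barrier: 71.3 kcal/mol in electronic energy, 67.5 kcal/mol with zero-point energy; the correction is -3.8 kcal/mol. Counted over 134 of the class's steps, the correction has a median of -3.2 kcal/mol; the middle four fifths reach from -4.0 kcal/mol to -2.3 kcal/mol; the step told here lies inside that range. For a further step of the class: its electronic barrier less 3.2 kcal/mol, margin 0.9 kcal/mol: enough in at least four of five counted steps. Applied here the rule yields 68.1 kcal/mol, the calculation 67.5 kcal/mol; that leaves 0.6 kcal/mol, which is inside the margin.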